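Start with what you can read off the drawing, the acetyl member first: `C/[N+:4]([CH2-:9])=[CH:1]/[C:5](C)=O.C/[CH:7]=[CH:8]\CC#N>>C[N:4]1[CH2:9][C@H:8](CC#N)[C@H:7](C)[C@H:1]1[C:5](C)=O`. C1 carries an acetyl group, C9 is a methylene end with no group on it, and N4 between them carries a methyl group. On the alkene, C7 carries a methyl group and C8 a cyanomethyl group. Two bonds form, C1-C7 and C9-C8. What is changed? In the second member, the group on C1 is an ethyl group: `CC/[CH:1]=[N+:4](/C)[CH2-:9]`. You see that the change sits directly on an atom where a new bond forms.

What would you expect from the structures alone? The forecaster reasoned that the cyano group would be insulated from the double bond by a saturated carbon. That would leave a plain alkene, and the height of the dipole's filled orbital should govern the step. With the ethyl group nothing would drain the dipole's charge away, and its filled orbital should lie high. The acetyl carbonyl should draw charge onto oxygen, and it should leave the separated dipole more stable with a lower filled orbital. The forecaster concluded that the ethyl member would have the lower barrier, by a gap it named in advance.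

The level is ωB97M-V/def2-TZVP//B3LYP-D3(BJ)/def2-SVP in the gas phase, the energies are given in electronic energy and a barrier is counted from the separated molecules, unless something else is named. Each member's transition state is the endo one; the exo paths are not compared here. On the direction of the effect, the blind forecast that the ethyl member would have the lower barrier holds: the barrier in electronic energy above the separated molecules at ωB97M-V/def2-TZVP//B3LYP-D3(BJ)/def2-SVP in the gas phase for the acetyl member, 5.8 kcal/mol, is higher than that for the ethyl member, 1.0 kcal/mol. The blind forecast of 5.0 kcal/mol for the gap by which the ethyl member would lie below the other, both barriers taken in electronic energy above the separated molecules at ωB97M-V/def2-TZVP//B3LYP-D3(BJ)/def2-SVP in the gas phase, came out 0.2 kcal/mol too large, which counts as a hit. In the calculation, the barrier in electronic energy above the separated molecules at ωB97M-V/def2-TZVP//B3LYP-D3(BJ)/def2-SVP in the gas phase of the ethyl member lies 4.8 kcal/mol below that of the acetyl member.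

What do the transition states look like? Bond orders are Wiberg bond orders in the IAO basis and charges are IAO charges, at B3LYP-D3(BJ)/def2-SVP. The transition state is early in both members. The group that was changed sits on C1. The bond to ask about next is C1-C7. How long is it? C1-C7 at the transition state of the acetyl member, 2.44 Å, is longer than that bond at the transition state of the ethyl member, 2.38 Å. Now the other new bond, at the methylene end: C9-C8 at the transition state of the acetyl member, 2.22 Å, is shorter than that bond at the transition state of the ethyl member, 2.53 Å. Take each member on its own: C1-C7 at the transition state of the acetyl member, 2.44 Å, is longer than C9-C8, 2.22 Å, and C1-C7 at the transition state of the ethyl member, 2.38 Å, is shorter than C9-C8, 2.53 Å. How far along are the two bonds in the ethyl member? At the transition state of the ethyl member, C1-C7 and C9-C8 are about equally far along.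

What charge sits on the two ends of the dipole? The charge on C1 at the transition state of the acetyl member, -0.18 e, is more negative than that at the transition state of the ethyl member, -0.12 e, and the charge on C9 at the transition state of the ethyl member, -0.31 e, is more negative than that at the transition state of the acetyl member, -0.21 e. Turn to the alkene: the two members are about the same in the charge on C7 and the charge on C8, all at the transition state. Where does the step end? The reaction energy in electronic energy between the separate, relaxed molecules of the two sides at ωB97M-V/def2-TZVP//B3LYP-D3(BJ)/def2-SVP in the gas phase for the ethyl member, -72.0 kcal/mol, is lower than that for the acetyl member, -57.0 kcal/mol.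

Does the barrier go along with the C9-C8 distance at the transition state?

In this pair the lower barrier in electronic energy above the separated molecules at ωB97M-V/def2-TZVP//B3LYP-D3(BJ)/def2-SVP in the gas phase goes with the longer C9-C8 distance at the transition state.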